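The forecaster thought first of a sigmatropic shift in a diene with two terminal alkene ends. Let us put the molecule on the board: `FC(F)[C@@H:3]([CH2:7][CH:4]=[CH2:6])[CH:2]=[CH2:1]`. C3 carries the difluoromethyl group, the vinyl arm made of C2 and C1, and the allyl arm that runs through C7 and C4 to C6. To reach `FC(F)/[CH:3]=[CH:2]/[CH2:1][CH2:6][CH:4]=[CH2:7]`, C7-C3 breaks and C6-C1 forms. C3-C2 rises to a double bond, and so does C4-C7. C2-C1 drops to a single bond, and C6-C4 does likewise. The reacting atoms form a ring of six atoms at the saddle point, in the chair shape.

Now the reasoning from the structures alone. The forecaster pictured two allyl fragments stacked in the chair, and it expected a single pass over a roughly symmetric saddle point. The forecaster reasoned that C3 would take on some radical-like character as an allyl terminus. The difluoromethyl group was thought to do little for that character, so the intrinsic barrier should stay close to that of the unsubstituted diene. The forecaster argued that the product would be the more stable side, since its new double bond would carry more substituents and would stand next to the difluoromethyl carbon. An exothermic step should then pull the barrier somewhat below the parent value. For the geometry, the forecaster assumed the parent chair as the starting point for both partial bonds. It reasoned that the exothermic step should leave the forming bond somewhat longer than the breaking one. The forecaster judged that this asymmetry would be mild, so the position of the saddle point should be central.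

We turn to the calculation and begin with the geometry. In the optimised saddle point we find C6-C1 measuring 2.10 Å at the transition state. On this forming bond, the forecast of 2.06 Å for C6-C1 was 0.04 Å too short, which counts as a hit. The bond that has to go starts with C7-C3 measuring 1.55 Å at the reactant end of the path, and at the top of the path we have C7-C3 measuring 2.09 Å at the transition state. The forecast of 1.95 Å for C7-C3 was 0.14 Å too short, which counts as a hit.

Next we ask how far the electrons have moved, and for that we need a convention: by bond order is meant the Wiberg bond order in the IAO basis, by charge the IAO charge, at B3LYP-D3(BJ)/def2-SVP. The two partial bonds show a C6-C1 bond order of 0.46 at the transition state and a C7-C3 bond order of 0.46. The four bonds of the allyl fragments come with a C4-C7 bond order of 1.43, a C3-C2 bond order of 1.40 and a C6-C4 bond order of 1.45, and then a C2-C1 bond order of 1.46. Expressed as progress, the two forming and breaking bonds have made 50% of their change in bond order on average. Where the saddle point lies along the path is then settled: the blind forecast that the transition state would be central holds: this is a central transition state.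

What remains is the height of the climb. For the energies, the level is ωB97M-V/def2-TZVP//B3LYP-D3(BJ)/def2-SVP in the gas phase and the energies are given in electronic energy, unless something else is named; a barrier is counted from the minimum at the reactant end of the path. The step ends with a reaction energy in electronic energy between the minima at the two ends of the path at ωB97M-V/def2-TZVP//B3LYP-D3(BJ)/def2-SVP in the gas phase that comes to 1.0 kcal/mol. Over the chair saddle point the computed path has a 37.8 kcal/mol barrier in electronic energy above the minimum at the reactant end of the path at ωB97M-V/def2-TZVP//B3LYP-D3(BJ)/def2-SVP in the gas phase. As to that height, the blind forecast of 32.0 kcal/mol for the barrier in electronic energy above the minimum at the reactant end of the path at ωB97M-V/def2-TZVP//B3LYP-D3(BJ)/def2-SVP in the gas phase was 5.8 kcal/mol too low.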